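`Cl/[CH:4]=[CH:6]/[CH:8]=[CH2:3].COC(=O)[C:7](F)=[CH2:5]`

Let us begin with the two drawings. Both members use the same diene, `[CH2:3]=[CH:8]/[CH:6]=[CH:4]/Cl`, whose chlorine sits on the terminus C4, and its other terminus, C3, is a methylene end. The partner alkene carries both an ester group and a halogen on C7, and its other carbon, C5, is again a methylene end. We draw C3-C7 and C4-C5 as the two new bonds, C8-C6 rises to a double bond, C3-C8, C4-C6 and C5-C7 drop to single bonds, and a six-membered ring closes. The one change is the halogen: fluorine in the fluoro member, `[CH2:5]=[C:7](F)C(=O)OC`, and chlorine in the chloro member, `[CH2:5]=[C:7](Cl)C(=O)OC`. It stands directly on C7, an atom that takes part in a new bond.

What should that do to the barrier? The forecaster reasoned that negative character would build on C7 as the new bonds close. The forecaster thought that chlorine would tolerate this character through its polarizable shell, and that it would pull the empty orbital of the alkene down. Fluorine should push that orbital back up by lone-pair donation, and it should also repel excess density on C7. The forecaster judged the chloro partner to be the slightly more activated one. Fluorine's preference for a saturated carbon should eat into the difference. The forecaster expected the two barriers to sit close, with chloro below fluoro.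

Barriers are counted from the separated molecules; unless something else is named they are given in electronic energy, in the gas phase, at ωB97M-V/def2-TZVP//B3LYP-D3(BJ)/def2-SVP. On the order of the two members, the blind forecast that the chloro member would have the lower barrier holds: the barrier in electronic energy above the separated molecules at ωB97M-V/def2-TZVP//B3LYP-D3(BJ)/def2-SVP in the gas phase for the chloro member, 17.8 kcal/mol, is lower than that for the fluoro member, 19.2 kcal/mol. Set side by side, the barrier in electronic energy above the separated molecules at ωB97M-V/def2-TZVP//B3LYP-D3(BJ)/def2-SVP in the gas phase of the chloro member lies 1.4 kcal/mol below that of the fluoro member. The blind forecast of 1.5 kcal/mol for the gap by which the chloro member would lie below the other, both barriers taken in electronic energy above the separated molecules at ωB97M-V/def2-TZVP//B3LYP-D3(BJ)/def2-SVP in the gas phase, came out 0.1 kcal/mol too large, which counts as a hit.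

Now we look at each transition state in turn. The charges are IAO charges and the bond orders are of Wiberg's kind, in the IAO basis, at B3LYP-D3(BJ)/def2-SVP. The halogen stands on C7. The atom to ask about next is that carbon itself. We write up both members there: the charge on C7 at the transition state of the fluoro member, 0.23 e, is more positive than that at the transition state of the chloro member, -0.07 e. Its neighbour in the alkene is the methylene end, and there the charge on C5 at the transition state of the chloro member, -0.25 e, is more positive than that at the transition state of the fluoro member, -0.29 e.

We turn to the new bonds. On these two, at the transition state of the chloro member, C4-C5 is further along than C3-C7. Both members go on the board again for the remaining quantities: the two members are about the same in the mean share of their change in bond order that the two forming bonds have made, the charge on C3, the charge on C4 and the synchronicity, all at the transition state. The transition state is early in both members. At the product end of the step, the reaction energy in electronic energy between the separate, relaxed molecules of the two sides at ωB97M-V/def2-TZVP//B3LYP-D3(BJ)/def2-SVP in the gas phase for the fluoro member, -49.3 kcal/mol, and that for the chloro member, -49.3 kcal/mol, are about the same. We finish the board with a second pair of barriers: the barrier in electronic energy above the separated molecules at B3LYP-D3(BJ)/def2-SVP in the gas phase for the fluoro member, 12.1 kcal/mol, is higher than that for the chloro member, 10.6 kcal/mol.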